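`Fc1cccc(/[CH:6]=[CH:8]\[CH2:4][SiH3:1])c1`

Si1-C6 forms and Si1-C4 breaks: these are the two bonds to be made and broken, and they share one silicon atom, which leaves one end of a three-carbon chain and arrives at the other. Along that chain, C4-C8 rises to a double bond and C8-C6 drops to a single bond, so the carbon-carbon double bond moves by one position as the silicon moves by two. The reactant is `Fc1cccc(/[CH:6]=[CH:8]\[CH2:4][SiH3:1])c1`. Its silicon carries three hydrogens and is joined to the methylene carbon C4. C8 bears one hydrogen and is doubly bonded to C6, which bears one hydrogen and a phenyl ring. That ring has a fluorine at a meta position relative to C6. The double bond is drawn with the ring and C4 cis to each other. The product is `Fc1cccc([C@@H:6]([CH:8]=[CH2:4])[SiH3:1])c1`. Each group can now be followed across the step. The silyl group, still with its three hydrogens, stands on C6, and C4 is left as a terminal methylene carbon with two hydrogens, doubly bonded to C8. C6 keeps its hydrogen and its fluorophenyl ring, and the fluorine stays where it was on that ring. C6 now holds four different groups, namely hydrogen, the silyl group, the fluorophenyl ring and the vinyl group made up of C8 and C4, and it is drawn as a stereocentre of one definite configuration. The reactant and the product are therefore isomers, and the ring stays attached to the same carbon throughout, a carbon that in the product also bears silicon.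

This reaction's class has a card, which rests on 33 reactions of our own computing; each is, as drawn, a 1,3-silyl shift of an allylsilane, and has a path that joins its two ends; all of them start from an (E)- or (Z)-3-substituted allylsilane with three hydrogens on silicon, an (E)-3-substituted allyldimethylsilane, or an (E)-crotylsilane with two hydrogens and an aryl or tert-butyl group on silicon; the same holds of this reaction, which is not one of them. A barrier counts from the minimum at the reactant end of the path; all energies are electronic, at ωB97M-V/def2-TZVP//B3LYP-D3(BJ)/def2-SVP in the gas phase. On the card the middle eight tenths of the barriers run from 45.4 kcal/mol to 49.9 kcal/mol, around a median of 47.1 kcal/mol: that median is the estimate for this reaction. How far such an estimate carries, the members show: left out in turn and given the median of the others, they are missed by 1.8 kcal/mol on the mean; for 76% of them the estimate lies within two kcal/mol. Calculated, this reaction's barrier is 47.4 kcal/mol. This barrier lies inside the span in which eight of ten of the card's barriers lie. The estimate missed by 0.3 kcal/mol, too low; that is smaller than the card's mean error of 1.8 kcal/mol. At the saddle point, for Si1-C6 eight of ten of the card's reactions have 2.29 Å to 2.40 Å; their median, the estimate, is 2.36 Å, and the calculation gives 2.40 Å, 0.04 Å from it; for Si1-C4 eight of ten of the card's reactions have 2.33 Å to 2.49 Å; their median, the estimate, is 2.37 Å, and the calculation gives 2.42 Å, 0.05 Å from it. By how far its bonds have changed, this is a central transition state.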